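The question: what changes in the step `c1(c(C[CH:2]=[CH2:5])c2oc(ccc2cc1)=O)OC(=O)c1ccccc1.C1(CCCCC1)[C:7]#[N+:4][O-:6]>>c1c2c(c(c(OC(c3ccccc3)=O)cc2)C[C@@H:2]2[CH2:5][C:7](=[N:4][O:6]2)C2CCCCC2)oc(=O)c1`, and what does the calculation find for it?

Two bonds form, C5-C7 and C2-O6, and no bond breaks as drawn. C5-C2 becomes a single bond, and C7-N4, a triple bond in the reactant, drops to a double bond. The drawing shows a cycloaddition of a nitrile oxide to a terminal alkene. In the product a five-membered ring holds the oxygen and the nitrogen side by side.

Next, the groups at the reacting atoms. C5 is the methylene end of the alkene and bears only hydrogens. C2 bears one hydrogen and a methylene link to the fused lactone ring system; the ring carbon holding that link stands next to the carbon with the benzoate ester group. C7 carries the cyclohexyl group. N4 is formally positive and O6 formally negative. The bonded chain runs from C7 through N4 to O6, so C7 and O6 are its two ends, and these are the atoms that meet the alkene carbons. A neural network potential named OrbMol v2 produced both geometries and energies. The potential approximates ωB97M-V with def2-TZVPD. Geometries and energies both include a correction from a small network trained on related steps at the potential's target DFT level.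

How far apart are the atoms of the new bonds at the transition state? The computed structure has C5-C7 of length 2.14 Å and C2-O6 at 2.31 Å in the transition state. The closed ring shows C5-C7 of length 1.51 Å at the end of the path and C2-O6 at 1.44 Å in the path's last minimum.

How much bonding do these atoms share at the transition state? In what follows, Wiberg bond orders and charges stem from GFN2-xTB. The new bonds have a C5-C7 bond order of 0.28 at the transition state and a C2-O6 bond order of 0.19. And the bonds that the partners bring? They show a C5-C2 bond order of 1.69, a C7-N4 bond order of 2.11 and an N4-O6 bond order of 1.34.

Which partner gives electrons to the other? The substrate has given up electron density at the saddle point, and the cyclohexyl nitrile oxide has taken up electron density at the saddle point.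

As for the energies, the scale is gas-phase electronic energy, from the complex of both partners. How high is the step? The calculation returns a 19.1 kcal/mol barrier. Where does the step finish? For the product side the computed figure is a -40.5 kcal/mol reaction energy, from the first minimum to the last. A single arrangement and conformer of the partners was followed, and a lower one may exist.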